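In `COC(=O)[N-:2]/[N+:5](C)=[N:9]/C.COC[C:8]#[CH:6]>>COC[C:8]1=[CH:6][N:2](C(=O)OC)[N:5](C)[N:9]1C` two bonds have to be made, N9-C8 and N2-C6. Both close on the alkyne carbons of `[CH:6]#[C:8]COC`: C8, which bears the methoxymethyl group, takes N9, and the terminal C6 takes N2, the nitrogen that carries the ester group. Nothing has to be broken outright. N9-N5 is drawn double in `C/[N:9]=[N+:5](\C)[N-:2]C(=O)OC` and drops to a single bond, and C8-C6 goes from a triple bond to a double bond as drawn. The five atoms N2, N5, N9, C8 and C6 then make up the ring of `COCC1=CN(C(=O)OC)N(C)N1C`.

As drawn, from left to right, this step is a 1,3-dipolar cycloaddition of an azimine to an alkyne.

What number, then, is the barrier of this one saddle point? To which kind of energy does it belong, and from which starting point is the height taken? Unless something else is named, an energy here is an electronic energy at ωB97M-V/def2-TZVP on geometries from B3LYP-D3(BJ)/def2-SVP in the gas phase, and a barrier is counted from the separated molecules. With that convention in place, the calculation finds a 10.9 kcal/mol barrier in electronic energy above the separated molecules at ωB97M-V/def2-TZVP//B3LYP-D3(BJ)/def2-SVP in the gas phase.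

The first correction concerns the vibrations of the saddle point and of the molecules it is counted from. That correction gives a 12.0 kcal/mol barrier in electronic energy with zero-point energy above the separated molecules at ωB97M-V/def2-TZVP//B3LYP-D3(BJ)/def2-SVP in the gas phase. Going from electronic energy to electronic energy with zero-point energy at B3LYP-D3(BJ)/def2-SVP in the gas phase raises the barrier, counted from the separated molecules, by 1.1 kcal/mol. The enthalpy of activation is the difference in enthalpy between the saddle point and the starting molecules, with the thermal energy of motion and the pressure-volume term included. For this step the calculation yields an 11.5 kcal/mol barrier in enthalpy above the separated molecules at ωB97M-V/def2-TZVP//B3LYP-D3(BJ)/def2-SVP in the gas phase. Going from electronic energy to enthalpy at B3LYP-D3(BJ)/def2-SVP in the gas phase moves the barrier, counted from the separated molecules, by 0.6 kcal/mol, which counts as about the same.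

The next kind is free energy, where the step shows a 25.2 kcal/mol barrier in free energy (harmonic, 1 atm) above the separated molecules at ωB97M-V/def2-TZVP//B3LYP-D3(BJ)/def2-SVP in the gas phase. A different treatment of the low vibrational modes gives a 25.7 kcal/mol barrier in free energy (low modes after Grimme, 1 atm) above the separated molecules at ωB97M-V/def2-TZVP//B3LYP-D3(BJ)/def2-SVP in the gas phase. The standard state is the last choice on this line. Changing it gives a 23.3 kcal/mol barrier in free energy (harmonic, 1 M) above the separated molecules at ωB97M-V/def2-TZVP//B3LYP-D3(BJ)/def2-SVP in the gas phase. The other treatment of the low modes, at that standard state, gives a 23.8 kcal/mol barrier in free energy (low modes after Grimme, 1 M) above the separated molecules at ωB97M-V/def2-TZVP//B3LYP-D3(BJ)/def2-SVP in the gas phase.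

All of these heights start from the two molecules apart. From where else can the count begin? The two partners also form a complex, the minimum at the reactant end of the path. Counted from that complex, the step has a 20.8 kcal/mol barrier in electronic energy above the complex of the two partners at ωB97M-V/def2-TZVP//B3LYP-D3(BJ)/def2-SVP in the gas phase. The corresponding free-energy figure is a 22.2 kcal/mol barrier in free energy (harmonic, 1 M) above the complex of the two partners at ωB97M-V/def2-TZVP//B3LYP-D3(BJ)/def2-SVP in the gas phase. How far apart do the two zeros lie? Counted from the complex of the two partners the barrier in electronic energy at B3LYP-D3(BJ)/def2-SVP in the gas phase is 13.5 kcal/mol higher than counted from the separated molecules. One caution: in a basis of this size each partner borrows the other's basis functions once the two are close, which lowers the complex and the transition state by a few kcal/mol against the separated molecules (basis-set superposition).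

Where does the step lead? The path ends with a -46.5 kcal/mol reaction energy in electronic energy between the minima at the two ends of the path at ωB97M-V/def2-TZVP//B3LYP-D3(BJ)/def2-SVP in the gas phase. The same path shows a -44.7 kcal/mol reaction energy in electronic energy between the minima at the two ends of the path at B3LYP-D3(BJ)/def2-SVP in the gas phase. The two sides show a -64.3 kcal/mol reaction energy in electronic energy between the separate, relaxed molecules of the two sides at ωB97M-V/def2-TZVP//B3LYP-D3(BJ)/def2-SVP in the gas phase.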